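Start with what the forecaster could see: the two structures, the bonds that change, the level and the medium. What could it not see? Any number from the calculation, so you are about to watch a judgement made from drawings alone. As drawn, from left to right, this step is a [2+2] cycloaddition of two ketenes to a cyclobutane-1,3-dione. Partner A is `[CH2:9]=[C:2]=O`, which bears C2 and C9, and partner B is `C[C:1](Cl)=[C:6]=O`, which bears C1 and C6.

Read the drawings with me. In partner A, C2 carries the oxygen and C9 is the methylene end. In partner B, C1 carries the methyl group and the chlorine, and C6 carries the oxygen. Two bonds form, C9-C6 and C2-C1. The product has a four-membered ring with two ketone groups.

Now follow the forecaster. The forecaster reasoned that each ketene should have a nucleophilic terminal carbon and an electrophilic central carbon. It expected the partners to engage through one such contact, with the second bond closing more weakly. Which contact should lead? The forecaster reasoned that the methyl group should make C1 more nucleophilic. It argued, mistakenly, that C2 should be the more electrophilic of the two central carbons, though in fact the chlorine on C1 makes C6 the more electrophilic one. So the forecaster expected C2-C1 to be largely made at the transition state, with C9-C6 still long. The forecaster reasoned that the entropy lost on bringing two molecules together should add to the electronic barrier. It pictured the transition state as central overall.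

Now open the calculation, and take the energies first. Energies are given in free energy (harmonic, 1 M) at ωB97M-V/def2-TZVP//B3LYP-D3(BJ)/def2-SVP in the gas phase, unless something else is named, and a barrier is counted from the separated molecules. How high is the climb? The calculation gives a 24.9 kcal/mol barrier in free energy (harmonic, 1 M) above the separated molecules at ωB97M-V/def2-TZVP//B3LYP-D3(BJ)/def2-SVP in the gas phase. The blind forecast of 29.0 kcal/mol for the barrier in free energy (harmonic, 1 M) above the separated molecules at ωB97M-V/def2-TZVP//B3LYP-D3(BJ)/def2-SVP in the gas phase was 4.1 kcal/mol too high. For the step as a whole, you get a reaction energy in free energy (harmonic, 1 M) between the separate, relaxed molecules of the two sides at ωB97M-V/def2-TZVP//B3LYP-D3(BJ)/def2-SVP in the gas phase that comes to -16.9 kcal/mol.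

What does the top of the climb look like? The optimised structure has a single imaginary frequency of 212i cm-1. And the new bonds, how long are they? Here the calculation has C9-C6 at 1.61 Å at the transition state. The forecast of 2.55 Å for C9-C6 was 0.94 Å too long. Next comes C2-C1 at 2.58 Å. The forecast of 1.95 Å for C2-C1 was 0.63 Å too short. For comparison, the closed ring has C9-C6 at 1.54 Å at the product end of the path and C2-C1 at 1.56 Å.

Lengths are one measure, so let us add a second. Charges are IAO charges and bond orders are Wiberg bond orders in the IAO basis, at B3LYP-D3(BJ)/def2-SVP. What passes between the partners? Partner A has given up 0.41 e of charge at the transition state, and partner B has taken up 0.41 e of charge at the transition state. Look at the atoms of the bond at the methylene end. The first shows C9 with a charge of -0.53 e at the reactant end of the path and C9 with a charge of -0.35 e at the transition state. Its neighbour in that bond shows C6 with a charge of 0.41 e at the reactant end of the path and C6 with a charge of 0.29 e at the transition state. And the orbitals of the separate molecules? Partner A brings the HOMO of partner A at -6.7 eV at B3LYP-D3(BJ)/def2-SVP and the LUMO of partner A at -1.1 eV at B3LYP-D3(BJ)/def2-SVP. Partner B brings the HOMO of partner B at -6.2 eV at B3LYP-D3(BJ)/def2-SVP and the LUMO of partner B at -1.9 eV at B3LYP-D3(BJ)/def2-SVP. The gap from the HOMO of partner B to the LUMO of partner A at B3LYP-D3(BJ)/def2-SVP, 5.1 eV, is larger than the gap from the HOMO of partner A to the LUMO of partner B at B3LYP-D3(BJ)/def2-SVP, 4.8 eV.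

Finally, how far have the new bonds come? The structure carries a C9-C6 bond order of 0.79 at the transition state and a C2-C1 bond order of 0.18. C9-C6 has made 83% of its change in bond order, and C2-C1 has made 19% of its change in bond order. Of the stretching of the two forming bonds in the imaginary mode, C2-C1 makes up 93%. The balance between the two bonds comes out as a synchronicity of 0.38 at the transition state. The two forming bonds have made 51% of their change in bond order on average at the transition state. The blind forecast that the transition state would be central holds: the saddle point is central.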